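I start from what is drawn: `COC(=O)[c:4]1[cH:2][cH:5]oc(=O)[cH:3]1.CC(=O)[C:9]#[CH:6]>>COC(=O)[C:4]1=[CH:2][C@@H:5]2OC(=O)[C@H:3]1[CH:6]=[C:9]2C(C)=O`. The forecaster thought that the ring on the left would serve as a four-carbon diene. It reasoned that C3 and C5 would be the two ends of that diene, and that the alkyne would be the two-carbon partner.

As drawn, from left to right, this step is a Diels-Alder reaction of a 2-pyrone with an alkyne.

Partner A is `COC(=O)[c:4]1[cH:2][cH:5]oc(=O)[cH:3]1`, which bears C2, C3, C4 and C5, and partner B is `[CH:6]#[C:9]C(C)=O`, which bears C6 and C9.

I read the drawing before going on. C4 carries the ester group. C3 stands between C4 and the lactone carbonyl. C5 is bonded to the ring oxygen. C9 carries the acetyl group, and C6 carries the terminal hydrogen. Two bonds must form: C3-C6 and C5-C9. C4-C2 rises to a double bond. C3-C4 drops to a single bond, C2-C5 drops to a single bond, and C6-C9 drops from a triple to a double bond. That is the whole drawn change, and I commit to it.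

Now the forecast, one item at a time. I begin with the climb. The forecaster reasoned that the ester on C4 and the lactone carbonyl would both withdraw from the diene. It reasoned that the acetyl group would withdraw strongly from the alkyne, so neither partner should be a good donor. The forecaster argued that the alkyne would be a stiff and poorly polarizable component. It expected partner A to give up part of its delocalization on the way to the transition state. From these points the forecaster inferred its figure for the climb above the encounter complex.

Next come the two forming bonds. The forecaster mistook C5 for the most electron-rich end of the diene, which in this pyrone is C3. It also mistook C9 for the most electrophilic site of partner B, though the acetyl group makes C6 the electrophilic end of the alkyne. On those premises, C5 and C9 should find each other first, so C5-C9 should be the more developed bond, and C3-C6 should lag and stay long.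

Then the look of the transition state. The forecaster reasoned that two such poor partners and a hard climb should bring bond formation to a fair extent. It reasoned that the long lagging bond would keep the geometry from looking clearly late. It concluded that the transition state would be central.

I have the forecast in front of me. Now I go to the calculation, and I take the geometry first. I begin with the saddle point, which carries a single imaginary frequency of 468i cm-1.

The optimised structure has C3-C6 measuring 2.06 Å at the transition state. The forecast of 2.55 Å for C3-C6 is 0.49 Å longer than the calculated value.

I move to the second new bond, and the same structure has C5-C9 measuring 2.40 Å. The forecast of 2.18 Å for C5-C9 is 0.22 Å shorter than the calculated value.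

For scale I want the finished bonds, and there I find C3-C6 measuring 1.52 Å at the product end of the path and C5-C9 measuring 1.52 Å.

Lengths alone leave me short of the electronic picture, so I turn to the bonds themselves. Bond orders are Wiberg bond orders in the IAO basis and charges are IAO charges, at B3LYP-D3(BJ)/def2-SVP.

The new bonds show a bond order of 0.42 for C3-C6 at the transition state and a bond order of 0.24 for C5-C9. Within partner A I read a bond order of 1.39 for C4-C2, a bond order of 1.31 for C3-C4 and a bond order of 1.42 for C2-C5. Partner B shows a bond order of 2.40 for C6-C9.

Now I ask how far the step has gone. C3-C6 has covered 42% of the way to its product bond order, and C5-C9 has covered 25% of the way to its product bond order. On average the two forming bonds stand at 34% of their change in bond order. I also note a synchronicity of 0.75 at the transition state. The blind forecast that the transition state would be central does not hold: this is an early transition state.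

That leaves the energy. Barriers are counted from the complex of the two partners; unless something else is named they are given in free energy (low modes after Grimme, 1 atm), in the gas phase, at ωB97M-V/def2-TZVP//B3LYP-D3(BJ)/def2-SVP.

I take the two partners apart before anything else. The electronic distortion energy of partner A at B3LYP-D3(BJ)/def2-SVP in the gas phase, 17.6 kcal/mol, is larger than that of partner B, 11.2 kcal/mol. The 17.6 kcal/mol of electronic energy to distort partner A, the 11.2 kcal/mol of electronic energy to distort partner B and the electronic interaction energy of -16.0 kcal/mol between them add up to the barrier of 12.8 kcal/mol in electronic energy above the separated molecules at B3LYP-D3(BJ)/def2-SVP in the gas phase.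

The step as a whole comes with a -33.9 kcal/mol reaction energy in free energy (low modes after Grimme, 1 atm) between the minima at the two ends of the path at ωB97M-V/def2-TZVP//B3LYP-D3(BJ)/def2-SVP in the gas phase.

I finish on the climb itself, where the calculation gives a barrier in free energy (low modes after Grimme, 1 atm) above the complex of the two partners at ωB97M-V/def2-TZVP//B3LYP-D3(BJ)/def2-SVP in the gas phase that comes to 25.4 kcal/mol. The blind forecast of 29.0 kcal/mol for the barrier in free energy (low modes after Grimme, 1 atm) above the complex of the two partners at ωB97M-V/def2-TZVP//B3LYP-D3(BJ)/def2-SVP in the gas phase lies 3.6 kcal/mol over the calculated value.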